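The bonds to be made and broken stand in the reaction `C[CH:3](/[N:1]=[N:9]\O)[CH3:2]>>C[C-:3]=[N+:1]=[N:9]O.[CH4:2]`. Sorted by what happens to the bonds, this step stands with steps that start from one molecule, from two public data sets, recomputed at one level, in which likewise a carbon-hydrogen bond forms, a carbon-carbon bond breaks, a carbon-hydrogen bond breaks and a carbon-nitrogen single bond becomes a double bond. Of a structure only the changing bonds, and which of them have an atom in common, decide on membership; 10 non-hydrogen atoms is the largest member's size. The single reactant holds two nitrogen atoms, N1 and N9, joined by a double bond. N9 carries a hydroxyl group, and N1 carries C3, the central carbon of an isopropyl group. C3 bears H3, the methyl carbon C2 and a second methyl group, which has no label; C2 bears three hydrogens of its own. Two bonds break, and both belong to C3: C3-H3 and C3-C2. One bond forms, C2-H3, between two atoms that start out bonded to C3. C3-N1 rises to a double bond in the same step. At the saddle point, C2, C3 and H3 are the three atoms of a ring, and N1 and N9 lie outside it. The step ends in two molecules. One is methane, in which H3 is the fourth hydrogen on C2. In the other, C3 has lost its hydrogen and keeps the unlabelled methyl group; it bears a formal negative charge, and N1 bears a formal positive charge between its double bonds to C3 and N9. B3LYP-D3(BJ)/def2-SVP for energies, geometries and harmonic frequencies alike, an ideal gas at 298.15 K and 1 atm; in this class one molecule passes through the saddle point, and barriers count from the minimum at the reactant end of the path. To the electronic barrier are added the changes in zero-point energy and thermal enthalpy and the entropy term, which is minus the temperature times the change in entropy. In free energy the barrier of this step reads 71.8 kcal/mol, in electronic energy 77.4 kcal/mol: they differ by the correction, -5.6 kcal/mol. Taken alone the entropy term amounts to -0.9 kcal/mol; with one molecule, translation is kept and rotation nearly so, and what changes is vibration. In the 89 steps counted for this class the median correction is -5.5 kcal/mol, four in five from -6.4 kcal/mol to -4.3 kcal/mol; this step's correction lies inside that range. The rule to carry over: electronic barrier less 5.5 kcal/mol gives the barrier in free energy, within 1.2 kcal/mol for at least four in five counted steps. For this step the median correction gives 71.9 kcal/mol, the computed barrier 71.8 kcal/mol: a gap of 0.1 kcal/mol, inside the margin. On the same geometries the more reliable ωB97M-V/def2-TZVP gives this step an electronic barrier of 85.3 kcal/mol.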